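Which bonds change when this substituted cyclobutanone comes apart, and what sits at the reacting atoms?

Start with the drawing, `CCC[C@H:8]1[CH2:9][CH2:4][C:2]1=O>>CCC[CH:8]=[C:2]=O.[CH2:9]=[CH2:4]`, where a propyl chain and one hydrogen sit on C8, right next to the carbonyl carbon C2. The step drawn here, read from left to right, is a [2+2] cycloreversion of a cyclobutanone to a ketene and an alkene. The four-membered ring of the reactant runs from C2 through C8, C9 and C4 back to C2. C9 and C4 are methylene carbons, each with two hydrogens. Two bonds break, C8-C9 and C4-C2, and these two share no atom. C8-C2 rises to a double bond, which gives the ketene, where C2 stands between C8 and the oxygen. The stereocentre drawn at C8 is gone in the ketene. C9-C4 rises to a double bond, which gives the alkene, ethene, as the second product.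

All barriers rest on electronic energies from B3LYP-D3(BJ)/def2-SVP; every barrier is taken from the reactant at its lowest located minimum; the geometries are those optimised in the gas phase, and a solvent model enters by single-point energies on them. This step's barrier is 49.2 kcal/mol in a conductor-like polarizable continuum model of acetonitrile and 50.1 kcal/mol in the SMD (solvation model based on density) continuum model of acetonitrile; the shift with the change of model is +0.9 kcal/mol. Taking the 53 counted steps of the class together, the same change of model shifts the barrier by +1.1 kcal/mol in the median, and by +0.8 kcal/mol to +1.4 kcal/mol in eight of ten; this step belongs to those counted and lies within that span. As for a further step of this class, its barrier in the conductor-like model of acetonitrile plus 1.1 kcal/mol stands for the one in the SMD model of acetonitrile, plus or minus 0.3 kcal/mol, the span's greatest distance from the median; the margin tells how well the one model's barrier can stand in for the other's, nothing on either model's accuracy. On the present step 49.2 kcal/mol plus 1.1 kcal/mol comes out at 50.3 kcal/mol; computed in the SMD model of acetonitrile, the barrier is 50.1 kcal/mol, and that leaves 0.2 kcal/mol, inside the margin; with nothing added the gap would be 0.9 kcal/mol.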